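Groups first, straight off the drawing, `C1CC1[N+:8](=[CH2:7])[O-:1].COC[N:9]=[CH2:4]>>COC[N:9]1[CH2:7][N:8](C2CC2)[O:1][CH2:4]1`: a cyclopropyl group sits on N8, a methoxymethyl group sits on N9, and C7 and C4 are both methylene ends carrying hydrogens alone. The step drawn here, read from left to right, is a 1,3-dipolar cycloaddition of a nitrone to an imine. The nitrone is the molecule on the left: N8 bears a formal plus charge and is joined by a double bond to C7 and by a single bond to O1, which bears a formal minus charge. The imine has its double bond between N9 and C4, and the methoxymethyl group is attached to N9 through its methylene carbon, which also bears the methoxy oxygen. Two bonds form. C7-N9 forms, joining the nitrone's carbon to the imine's nitrogen, and O1-C4 forms, joining the nitrone's oxygen to the imine's carbon. C7-N8 drops to a single bond, and N9-C4 drops to a single bond. The product carries no formal charges. Its ring has five atoms: C7 stands between the two nitrogens, and O1 stands between N8 and C4. As its zero a barrier has the separated molecules; every barrier here is an electronic energy at B3LYP-D3(BJ)/def2-SVP; the structures are the gas-phase ones throughout, and a solvent model is laid on them in single-point calculations. This step has a barrier of 12.7 kcal/mol in a conductor-like polarizable continuum model of acetonitrile and one of 11.4 kcal/mol in the SMD (solvation model based on density) continuum model of acetonitrile: a change of -1.3 kcal/mol. Across the 67 steps counted in this class, the shifts centre on a median of -1.1 kcal/mol, with eight of ten inside -1.7 kcal/mol to -0.6 kcal/mol; this step is one of the counted; it lies within that span. If a further step of this class is in question, take 1.1 kcal/mol off its barrier in the conductor-like model of acetonitrile to estimate the one in the SMD model of acetonitrile; the margin that goes with the estimate is 0.6 kcal/mol, the span's greatest distance from the median; the margin speaks of the shift alone and leaves open whether either model is right; the margin of this class is larger than half of its median shift (0.6 kcal/mol against 1.1 kcal/mol): in eight of ten counted steps the barrier shifts the same way, by -1.7 kcal/mol at one end and -0.6 kcal/mol at the other, so the class gives the direction and not the size. Taking this step as the case, 12.7 kcal/mol less 1.1 kcal/mol is 11.6 kcal/mol, beside 11.4 kcal/mol computed in the SMD model of acetonitrile; the two lie 0.2 kcal/mol apart, inside the margin; with nothing taken off the gap would be 1.3 kcal/mol. The path computed for this step runs through the exo saddle point.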